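The forecaster thought first of a radical centre facing a double bond. The step as drawn is `N(=C(N)N)C(=O)c1cc2[c:2](cc1C)[C:4](=[CH2:7])CCS2(=O)=O.C[CH:6]C>>C[CH:6]([CH2:7][C:4]1[c:2]2cc(c(cc2S(=O)(CC1)=O)C(N=C(N)N)=O)C)C`. In kind, the step is an attack of a carbon radical at the unsubstituted end of a vinyl arene. The substrate carries its sulfonyl group in the same ring that bears the exocyclic methylene group, and that ring is fused to the arene. The forecaster reasoned that the new radical on C4 would be benzylic and delocalised into the ring at C2.

Where should the transition state lie? The forecaster reasoned that a new sigma bond would replace a weaker pi bond. It expected a strongly exothermic step with added benzylic stabilisation. The transition state should then be early, with the forming C7-C6 bond long.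

How high should the barrier be? The forecaster pictured the isopropyl radical as nucleophilic, with two donating methyl groups on its centre. It reasoned that the sulfonyl group and the acyl guanidine carbonyl would lower the acceptor orbital of the styrene unit. That polar match should lower the barrier slightly. The methyl group on the ring should offset this a little. The forecaster judged that the ring would hold the alkene roughly coplanar with the arene, and that this would help too. The forecaster argued that the two partners in contact would be bound to each other, and that part of this binding would be lost at the saddle point. That loss should add to the apparent barrier.

Now for the calculation. Both energies and geometries come from OrbMol v2, a neural network potential. Energies are gas-phase electronic energy, counted from the complex of both partners.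

What does the climb come to? The transition state stands at a barrier of 6.4 kcal/mol. The blind guess of 7.0 kcal/mol for the barrier lies 0.6 kcal/mol over the calculated value. The barrier is counted from a single conformer and arrangement of the partners, and a lower one may exist.

And the overall energy of the step? The two sides differ by a -30.4 kcal/mol reaction energy from the first minimum to the last.

What happens to the bonds around C4? In the drawn product, C7-C4 falls to a single bond. The three optimised structures give C7-C4 measuring 1.33 Å at the path's reactant end, a C7-C4 distance of 1.35 Å at the saddle and a C7-C4 distance of 1.50 Å at the end of the path. The neighbouring ring bond is drawn single on both sides of the arrow, and the computed structures give a C4-C2 distance of 1.49 Å at the reactant end, a C4-C2 distance of 1.47 Å in the transition state and a C4-C2 distance of 1.41 Å at the path's product end.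

One question remains, the new bond. C7 and C6 are unbonded in the reactants, and a new bond forms between them. The computation shows C7-C6 measuring 1.55 Å in the path's last minimum and a C7-C6 distance of 2.37 Å at the transition state. The forecast of 2.31 Å for C7-C6 is 0.06 Å shorter than the calculated value. The potential was trained to match ωB97M-V/def2-TZVPD.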